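Let us look at what sits on the reacting atoms in `CC[C:3](C)=[N+:6]=[N-:1].CC(=O)OCC[C:7]#[CH:2]>>CC[C@@:3]1(C)[N:6]=[N:1][C:7](CCOC(C)=O)=[CH:2]1`. C3 carries a methyl group and an ethyl group, and its double bond goes to N6, with N1 at the end of the diazo group. On the other molecule, C2 is the terminal alkyne carbon with its hydrogen, and C7 carries a two-carbon chain that ends in an acetate ester. The step drawn here, read from left to right, is a 1,3-dipolar cycloaddition of a diazo compound to an alkyne.

Reading the product, we see that C3-C2 and N1-C7 are the two new bonds, and they close a ring of five atoms: C3, N6, N1, C7 and C2. C3-N6 drops to a single bond. C2-C7 is drawn triple on the left and double on the right. The ester chain on C7 and the two alkyl groups on C3 stay as drawn.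

At the saddle point the reacting atoms form a ring of five atoms. That saddle point and the minima on both sides were optimised at B3LYP-D3(BJ)/def2-SVP, and every other level we use today is a single point on those structures. What barrier belongs to this step? How far does the number differ from level to level?

Unless something else is named, barriers are counted from the separated molecules and given in electronic energy, in the gas phase, at B3LYP-D3(BJ)/def2-SVP. On that footing the calculation gives a 5.3 kcal/mol barrier at B3LYP-D3(BJ)/def2-SVP in the gas phase, in electronic energy, above the separated molecules. Staying with these structures, a first single point yields a 14.4 kcal/mol barrier at B3LYP/6-31G(d)//B3LYP-D3(BJ)/def2-SVP in the gas phase, in electronic energy, above the separated molecules. A second one brings a 9.3 kcal/mol barrier at M06-2X/6-311+G(d,p)//B3LYP-D3(BJ)/def2-SVP in the gas phase, in electronic energy, above the separated molecules. For the third we write on the board a 9.7 kcal/mol barrier at ωB97M-V/def2-TZVP//B3LYP-D3(BJ)/def2-SVP in the gas phase, in electronic energy, above the separated molecules.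

And the energy of the whole step, from the two reactants to the drawn product? The geometry's own level returns a -59.6 kcal/mol reaction energy at B3LYP-D3(BJ)/def2-SVP in the gas phase, in electronic energy, between the separate, relaxed molecules of the two sides. The first single point yields a -52.6 kcal/mol reaction energy at B3LYP/6-31G(d)//B3LYP-D3(BJ)/def2-SVP in the gas phase, in electronic energy, between the separate, relaxed molecules of the two sides. The second brings a -59.3 kcal/mol reaction energy at M06-2X/6-311+G(d,p)//B3LYP-D3(BJ)/def2-SVP in the gas phase, in electronic energy, between the separate, relaxed molecules of the two sides. The third adds a -61.6 kcal/mol reaction energy at ωB97M-V/def2-TZVP//B3LYP-D3(BJ)/def2-SVP in the gas phase, in electronic energy, between the separate, relaxed molecules of the two sides.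

Now we set each barrier beside the one at the geometry's own level, taking the levels in the same order. To begin, from B3LYP-D3(BJ)/def2-SVP to B3LYP/6-31G(d)//B3LYP-D3(BJ)/def2-SVP the barrier, counted from the separated molecules, rises by 9.1 kcal/mol; both barriers are in electronic energy in the gas phase. Next, from B3LYP-D3(BJ)/def2-SVP to M06-2X/6-311+G(d,p)//B3LYP-D3(BJ)/def2-SVP the barrier, counted from the separated molecules, rises by 4.0 kcal/mol; both barriers are in electronic energy in the gas phase. Finally, from B3LYP-D3(BJ)/def2-SVP to ωB97M-V/def2-TZVP//B3LYP-D3(BJ)/def2-SVP the barrier, counted from the separated molecules, rises by 4.4 kcal/mol; both barriers are in electronic energy in the gas phase.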